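Start with the groups in `C[N:5]1[C:7](=O)[CH2:2][C@H:3]1c1cccc(C(F)(F)F)c1>>C[N:5]=[C:7]=O.FC(F)(F)c1cccc([CH:3]=[CH2:2])c1`. N5 bears a methyl group, and it is an amide nitrogen: its neighbour C7 carries the carbonyl oxygen. C3 bears one hydrogen and an aryl ring, with a trifluoromethyl group meta to the point of attachment. C2 is a methylene carbon with its two hydrogens.

The step drawn here, read from left to right, is a [2+2] cycloreversion of a beta-lactam to an alkene and an isocyanate.

What is the reactant? It is a lactam whose ring holds four atoms. Going round it, N5 is joined to C7, C7 to C2, C2 to C3, and C3 back to N5. C3 is the one stereocentre of the molecule. The methyl group and the aryl ring are substituents on the neighbouring ring atoms N5 and C3.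

Which bonds are lost? Two bonds of the ring break, and they lie opposite each other: C2-C7 and C3-N5. C2-C7 joins the methylene carbon to the carbonyl carbon. C3-N5 joins the benzylic carbon to the nitrogen.

What becomes of the two remaining ring bonds? C2-C3 rises to a double bond, and N5-C7 rises to a double bond. The ring is gone, and two molecules stand where there was one. One is the isocyanate: C7 now bears double bonds to N5 and to its oxygen. The other is the alkene: C3 now bears a double bond to the terminal methylene carbon C2, and it is a stereocentre no longer.

Which parts stay as they are? The carbon-oxygen double bond at C7, the methyl group on N5, and the aryl ring with its trifluoromethyl group are drawn unchanged on both sides of the arrow.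

Counted from the reactant at its lowest located minimum; in this class one molecule passes through the saddle point; all at B3LYP-D3(BJ)/def2-SVP, geometries and harmonic frequencies too, as an ideal gas at 298.15 K and 1 atm. From electronic to Gibbs free energy a barrier adds three changes: zero-point energy, thermal enthalpy, and entropy times minus the temperature. This reaction's barrier: 49.4 kcal/mol in electronic energy, 47.5 kcal/mol in free energy; the correction is -1.9 kcal/mol. 43 reactions of the class are counted: their median correction is -3.8 kcal/mol, and four of five run from -4.8 kcal/mol to -2.3 kcal/mol; here it lies over that range. Among these reactions a correction of -3.8 kcal/mol brought the electronic barrier to the one in free energy, within a margin of 1.5 kcal/mol, in at least four cases in five. What the median correction gives here, 45.6 kcal/mol, misses the computed 47.5 kcal/mol by 1.9 kcal/mol: outside the margin.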